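`C[C@@H]1CC[C:7](=[O:4])[C@@H]([C@H]2CC(=O)N(c3ccccc3)C2=O)C1.[IrH+:1]<-1<-2<-3<-4<-5(<-[cH]6[cH]1[cH-]4[cH]2[cH]36)[O:5]CC[NH:6]5C>>C[C@@H]1CC[C@H:7]([OH:4])[C@@H]([C@H]2CC(=O)N(c3ccccc3)C2=O)C1.[Ir+:1]1<-2<-3<-4<-5(<-[cH]6[cH]5[cH]4[cH]3[cH-]26)[O:5]CC[N:6]1C`

Start at the methyl on the cyclohexanone ring and follow the ring round to C7, the carbonyl carbon, which carries O4. The ring carbon beside C7 holds a succinimide through one of its ring carbons, and the imide nitrogen carries a phenyl group. Over in the second molecule sits Ir1, holding H1. N6 is also on Ir1, carries a methyl group and H6, and links through a carbon chain to O5, which is on Ir1 too. The ligands of Ir1 at the start include cyclopentadienyl and an amino alkoxide. An arrow marks a ligand atom that lends electrons to the metal, and arrows from neighbouring carbons stand together for one side-on hold. The step is the reduction of a carbonyl group by an iridium hydride and the amine bound beside it. By the drawing, C7-H1 and O4-H6 form, and Ir1-H1 and N6-H6 break. The neural network potential OrbMol v2 supplied both geometries and energies. The whole is neutral, as the charges drawn on the metal and on its ring cancel. Only this step of the cycle was calculated. At the start and at the end the two drawn molecules lie together as one complex.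

The forecaster had the drawing, the kind of step, the method and a note on the starting form, and no number. The forecaster read a hydride on the metal and an acidic proton on N6, and took the ketone to be reduced outside the coordination sphere, with C7 taking H1 ahead of O4 taking H6 through a ring. It judged the bare cyclopentadienyl ring to leave the hydride only moderately basic but the approach open, while the strong bond from iridium to H1 added cost compared with lighter metals. The alkoxide arm seemed a help, its oxygen pushing electron density toward the metal and stabilising the electron-poor amido product, and the methyl on N6 added a little crowding. The ketone looked like a simple ring carbonyl, not strongly activated, with the imide-bearing group crowding the approach to C7; weak contacts between the imide carbonyls and H6 in the starting complex seemed likely to add slightly to the barrier. The forecaster judged that losing a strong metal hydride and forming an unsaturated metal centre made the step mildly uphill overall, softened by the alcohol hydrogen-bonding to the amido or alkoxide site. From a slightly uphill step it expected a somewhat late saddle point, with the new carbon-hydrogen contact fairly short and the old metal-hydrogen bond clearly stretched.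

OrbMol v2 was fitted to ωB97M-V/def2-TZVPD; a small network trained at this level on similar steps corrected its electronic energies. Zero-point energy is left out of the electronic energies, and a hydrogen moves in this step. Gas-phase electronic energy is meant, measured from the first minimum. The calculation shows a barrier that comes to 22.7 kcal/mol. The barrier is counted from a single conformer and arrangement of the partners, and a lower one is not ruled out. Counted from the start, the final form is 8.2 kcal/mol higher. The guess for the barrier, 13.0 kcal/mol, lay 9.7 kcal/mol too low. For end minus start the forecast was 4.0 kcal/mol, 4.2 kcal/mol too low.

Now the hydride. In the starting form Ir1-H1 is 1.59 Å, at the top of the barrier 1.89 Å. The forecast of 1.75 Å for Ir1-H1 in the transition state turned out 0.14 Å too short. C7-H1 is 1.24 Å at the top of the barrier and 1.10 Å in the final form. For C7-H1 at the saddle point the guess was 1.52 Å, 0.28 Å too long. The hydride still bridges metal and carbon at the transition state, nearer to carbon, while the proton is on the move. The angle Ir1-H1-C7 is 150° at the top of the barrier. Then the proton. In the starting form N6-H6 is 1.02 Å, at the top of the barrier 1.20 Å. At the top of the barrier the angle N6-H6-O4 comes to 169°. No length is given for O4-H6 at the transition state, where the method is less certain. In the final form O4-H6 measures 0.97 Å. In the starting form O4-C7 is 1.22 Å, at the top of the barrier 1.33 Å, in the final form 1.42 Å. Ir1-N6 comes to 2.08 Å at the top of the barrier, against 2.14 Å in the starting form and 1.95 Å in the final form. Ir1-O5 goes from 2.05 Å in the starting form to 2.00 Å at the top of the barrier and to 1.96 Å in the final form.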